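`Br[C:5]#[N+:4][O-:9].COC(=O)[C:3](C(F)(F)F)=[O:6]`

Bromine sits on C5 of the nitrile oxide `Br[C:5]#[N+:4][O-:9]`, where C5 is triply bonded to N4, N4 carries the formal positive charge and O9 the formal negative charge. Its partner `COC(=O)[C:3](C(F)(F)F)=[O:6]` is a keto ester: the carbonyl carbon C3 is doubly bonded to O6 and bears a trifluoromethyl group and a methyl ester group. The product is the neutral ring compound `COC(=O)[C@:3]1(C(F)(F)F)[O:9][N:4]=[C:5](Br)[O:6]1`. The step drawn here, read from left to right, is a 1,3-dipolar cycloaddition of a nitrile oxide to a carbonyl group.

Two new bonds appear on the product side: C5-O6 forms between the carbon of the nitrile oxide and the carbonyl oxygen, and O9-C3 forms between the oxygen of the nitrile oxide and the carbonyl carbon. No pair of atoms loses its bond entirely in the drawing: C5-N4 drops to a double bond, and O6-C3 drops to a single bond. The formal charges on N4 and O9 are absent from the product. The new ring has five atoms, in the order C3, O9, N4, C5, O6. C3 carries four different groups in the product, and the drawing gives it one configuration.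

By reaction energy is meant the difference between the separate, relaxed molecules of the two sides; the energies are electronic, in the gas phase; one set of geometries, optimised at B3LYP-D3(BJ)/def2-SVP, serves both levels. From B3LYP/def2-SVP to B3LYP-D3(BJ)/def2-SVP this step's reaction energy goes from -33.0 kcal/mol to -38.6 kcal/mol, a shift of -5.6 kcal/mol. For this class (73 counted steps), the shift has a median of -5.1 kcal/mol, eight of ten from -5.7 kcal/mol to -4.2 kcal/mol; this step, one of those counted, lies inside that span. On a further step of the class, the estimate of the reaction energy at B3LYP-D3(BJ)/def2-SVP is the value at B3LYP/def2-SVP less 5.1 kcal/mol, give or take 0.9 kcal/mol (how far that span reaches from its median); the margin tells how well the one level can stand in for the other in this class, not how accurate either is. Worked on this step, -33.0 kcal/mol less 5.1 kcal/mol makes -38.1 kcal/mol; at B3LYP-D3(BJ)/def2-SVP the calculation gives -38.6 kcal/mol; the difference, 0.5 kcal/mol, is inside the margin. With the geometries unchanged, a better level, ωB97M-V/def2-TZVP, gives this step a reaction energy of -46.8 kcal/mol.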